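Methyl groups, a boron atom and a fluoromethyl group stand on or next to the reacting atoms of the step drawn as `C/[CH:5]=[C:2](\C)[O:8][B:9](C)C.FC[CH:4]=[O:6]>>C[C@H:5]([C:2](C)=[O:8])[C@H:4](CF)[O:6][B:9](C)C`. As drawn, from left to right, this step is an aldol addition of a boron enolate to an aldehyde over a ring of six in which boron passes from the enolate's oxygen to the aldehyde's. The left side holds two molecules. The enolate `C/[CH:5]=[C:2](\C)[O:8][B:9](C)C` carries one methyl group on C5 and one on C2, and the two are drawn on the same side of the C5-C2 double bond. C5 also bears a hydrogen. O8 links C2 to B9, and B9 bears two methyl groups. The aldehyde `[O:6]=[CH:4]CF` has its carbonyl carbon C4 double-bonded to O6, and C4 bears a hydrogen and a fluoromethyl group. The right side holds one molecule, `C[B:9](C)[O:6][C@@H:4](CF)[C@H:5](C)[C:2](C)=[O:8]`, a ketone with its carbonyl group at C2 and O8. Two bonds are new on the product side: C5-C4 joins the carbon chains of the two partners, and B9-O6 places boron on the oxygen of the former aldehyde. One bond is gone, O8-B9. C2-O8 rises to a double bond, C5-C2 drops to a single bond, and O6-C4 drops to a single bond. C4 and C5 are adjacent stereocentres in the product, each drawn with a defined configuration. A reaction energy here is the product side's energy less the reactant side's, taken between the separate, relaxed molecules of the two sides; throughout this class two molecules become one; the level is B3LYP-D3(BJ)/def2-SVP in the gas phase, for geometries and harmonic frequencies too; each species counts as an ideal gas at 1 atm, 298.15 K; what is called the entropy term is minus the temperature times the change of entropy: plus where entropy is lost, minus where it is gained. The correction of this step is +17.9 kcal/mol: its reaction energy is -34.5 kcal/mol in electronic energy and -16.6 kcal/mol in free energy. One molecule is left where two moved and turned freely, their lost motion now vibration: the entropy term alone comes to +14.4 kcal/mol; zero-point energy and thermal enthalpy account for the other +3.5 kcal/mol of the correction. Class aside, over 30,148 computed steps in which two molecules become one, none larger than 28 non-hydrogen atoms, the middle one of the corrections is +18.1 kcal/mol; four in five stay between +16.0 kcal/mol and +19.8 kcal/mol; so the rule by the count of molecules reads, for a step of no known class: its electronic reaction energy plus 18.1 kcal/mol, with 2.1 kcal/mol as the margin. That count is mostly of cycloadditions, though, and a whole class of any kind can lie outside its margin, often at about 15 kcal/mol. In this one class 70 steps are counted: median correction +16.3 kcal/mol, four fifths of them between +15.0 kcal/mol and +16.9 kcal/mol; this step lies over that range. The class's own rule puts the reaction energy in free energy of a further step of the class at its electronic reaction energy plus 16.3 kcal/mol, margin 1.3 kcal/mol, which is that range's greatest distance from the median and holds at least four in five of the counted corrections; what the margin covers is the correction's spread, not the error of a reaction energy. Here the rule by the count of molecules yields -16.4 kcal/mol and the calculation -16.6 kcal/mol: a gap of 0.2 kcal/mol, inside that rule's margin of 2.1 kcal/mol. By the class's rule the estimate is -34.5 kcal/mol plus 16.3 kcal/mol, or -18.2 kcal/mol: a gap of 1.6 kcal/mol to the computed -16.6 kcal/mol, outside that rule's margin of 1.3 kcal/mol; the nearer estimate is the one by the count of molecules.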